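The bonds to be made and broken in `C[N+:3](=[CH2:4])[CH-:2]/[CH:6]=[C:5](/c1ccccc1Cl)[CH3:9]>>C[N:3]([CH3:4])/[CH:2]=[CH:6]\[C:5](c1ccccc1Cl)=[CH2:9]` are H9-C4 and H9-C9. As drawn, from left to right, this step is a [1,6] shift of hydrogen from a methyl group, cis to the dipole on the far carbon of the vinyl group, to the methylene end of a vinyl azomethine ylide, giving an N-methyl-1-aminodiene. The reactant is drawn as a neutral molecule with two formal charges: N3 bears the positive charge and C2 the negative one. N3 holds three carbon substituents: a methyl group, the methylene carbon C4 through a double bond, and C2 through a single bond. C2 bears one hydrogen and is joined to C6, which bears one hydrogen and a double bond to C5. C5 carries the methyl carbon C9, which holds H9, and a phenyl ring with chlorine on the ring carbon next to the point of attachment. In the same step as H9-C9 breaks and H9-C4 forms, N3-C4 drops to a single bond, C6-C2 rises to a double bond, C5-C6 drops to a single bond and C9-C5 rises to a double bond. The product has no formal charges: C4 is a methyl group on N3, and C9 is a methylene end on C5. The class here is one where one molecule passes through the saddle point; the barriers stand above the reactant at its lowest located minimum, and B3LYP-D3(BJ)/def2-SVP, gas phase, supplied energies, geometries and harmonic frequencies. A barrier with zero-point energy is the electronic barrier plus the change in the energy that vibrations retain at absolute zero. With zero-point energy the barrier of this step reads 4.5 kcal/mol, in electronic energy 6.4 kcal/mol: they differ by the correction, -1.9 kcal/mol. The class is counted over 127 steps: their median correction is -1.6 kcal/mol, and four in five of them fall between -2.1 kcal/mol and -1.2 kcal/mol; the step told here lies inside that range. With only the electronic barrier of a further step in hand: take off 1.6 kcal/mol, keep 0.5 kcal/mol as margin; at least four of five counted steps lay inside. On this step the rule predicts 4.8 kcal/mol, the calculation finds 4.5 kcal/mol, 0.3 kcal/mol away, inside the margin.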